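How can one ring open to two different alkenes, and what separates the two openings?

Good question, and the place to begin is the starting structure, which both paths share: `C[C@@H:7]1[C:2](=O)[CH:8]=[C:5]1C=O`. Walk round the ring with me. C7 carries the methyl group and is bonded to the ketone carbon C2. C2 is bonded to C8, C8 is double-bonded to C5, C5 carries the formyl group, and C5 is bonded back to C7. That makes a ring of four carbon atoms.

Now the change itself, drawn for the E-alkene path: `C[C@@H:7]1[C:2](=O)[CH:8]=[C:5]1C=O>>C/[CH:7]=[C:5](/C=O)[CH:8]=[C:2]=O`. The bond that breaks is C2-C7, and it is the same bond on the Z-alkene path. C2-C8 rises to a double bond. C5-C7 rises to a double bond. C8-C5 drops to a single bond. The ring is gone, and C2 ends up in a ketene unit.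

Read bond by bond, the two paths are one and the same drawing. They part at the alkene: the E-alkene path ends in `C/[CH:7]=[C:5](/C=O)[CH:8]=[C:2]=O`, and the Z-alkene path ends in `C/[CH:7]=[C:5](\C=O)[CH:8]=[C:2]=O`. The two products carry the same groups and differ in the arrangement at the double bond C5-C7. The fork here is a matter of name, E against Z, with one set of bonds for both.

That leaves some open questions. Where along each path does the transition state stand? How high is each barrier? And what do the two transition states show when we lay them next to each other?

To talk about progress along a path we need two terms, and here the bond orders are of Wiberg's kind, in the IAO basis and the charges are IAO charges, at B3LYP-D3(BJ)/def2-SVP. Where, then, do the saddle points stand? In the calculation, the transition state is central in both paths.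

Heights come next, and they need a convention: unless something else is named, barriers are counted from the reactant at its lowest located minimum and given in electronic energy, in the gas phase, at ωB97M-V/def2-TZVP//B3LYP-D3(BJ)/def2-SVP. For the two openings, from the E-alkene path to the Z-alkene path the barrier in electronic energy above the reactant at its lowest located minimum at ωB97M-V/def2-TZVP//B3LYP-D3(BJ)/def2-SVP in the gas phase goes down by 3.6 kcal/mol, from 31.9 kcal/mol to 28.3 kcal/mol. With both barriers in view, the Z-alkene path is favoured over the E-alkene path, of the paths computed.

Where does that gap sit? At each transition state we can ask how far C2-C7 has changed and what charges C2 and C7 carry. In the optimised structures, the two paths are about the same in the share of its change in bond order that C2-C7 has made, the charge on C2 and the charge on C7, all at the transition state.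

The paths also end in different products, each with its own energy. Setting the two products side by side, the reaction energy in electronic energy between the reactant and the product, each at its lowest located minimum at ωB97M-V/def2-TZVP//B3LYP-D3(BJ)/def2-SVP in the gas phase on the E-alkene path, -10.2 kcal/mol, is lower than that on the Z-alkene path, -4.2 kcal/mol.

How far does the gap hang on the method? Set the barriers above beside one more pair. Last, take the energies from the geometry optimisation itself, where the barrier in electronic energy above the reactant at its lowest located minimum at B3LYP-D3(BJ)/def2-SVP in the gas phase on the Z-alkene path, 24.6 kcal/mol, is lower than that on the E-alkene path, 28.7 kcal/mol.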